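`C[C@@:6]1(CC#N)[CH2:7][O:1][C:8]1=O`

In the drawn reactant, C6 carries a methyl group and a cyanomethyl group, C7 is a methylene carbon bonded to the ring oxygen O1, and C8 is the carbonyl carbon of the lactone. The reaction as drawn is `C[C@@:6]1(CC#N)[CH2:7][O:1][C:8]1=O>>C[C:6](CC#N)=[CH2:7].O=[C:8]=[O:1]`. As drawn, from left to right, this step is a loss of carbon dioxide from a beta-lactone ([2+2] cycloreversion to an alkene). The reactant, `C[C@@:6]1(CC#N)[CH2:7][O:1][C:8]1=O`, is a single molecule with a ring of four atoms. The product side holds two molecules: `[CH2:7]=[C:6](C)CC#N`, a nitrile with a terminal methylene group, and `O=[C:8]=[O:1]`, carbon dioxide. The bonds C6-C8 and C7-O1 break. C6-C7 rises to a double bond, and O1-C8 rises to a double bond. O1 and C8 are now an oxygen and the carbon of carbon dioxide. C6 is drawn as a stereocentre in the reactant, and as an alkene carbon it bears no such mark in the product. Reaction energies are differences between the separate, relaxed molecules of the two sides; all energies are electronic energies in the gas phase; one set of geometries, optimised at B3LYP-D3(BJ)/def2-SVP, serves both levels. At B3LYP/def2-SVP this step's reaction energy is -16.3 kcal/mol; at B3LYP-D3(BJ)/def2-SVP it is -12.1 kcal/mol; the shift is +4.2 kcal/mol. Over 172 counted steps of this class, the median shift is +4.2 kcal/mol and eight of ten fall between +3.4 kcal/mol and +4.8 kcal/mol; among those counted, this step lies inside that span. On a further step of the class, the class's rule gives its reaction energy at B3LYP-D3(BJ)/def2-SVP as the one at B3LYP/def2-SVP plus 4.2 kcal/mol, give or take 0.8 kcal/mol, that span's farthest reach from its median; such a margin covers the move from one level to the other and says nothing of the error left at the second. On this step -16.3 kcal/mol plus 4.2 kcal/mol gives -12.1 kcal/mol, which is the value computed at B3LYP-D3(BJ)/def2-SVP to the tenth.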